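`O[CH:2]=[CH2:8].N[CH2:1][CH:9]=O`

The ring in which the bonds change has four atoms at the saddle point, C1, C2, C8 and C9, in the reaction `O[CH:2]=[CH2:8].N[CH2:1][CH:9]=O>>N[CH2:1][CH:2](O)[CH2:8][CH:9]=O`. This step is classed by the bonds that change in it: two carbon-carbon bonds form, a carbon-carbon bond breaks and a carbon-carbon double bond becomes a single bond; the other members are steps that start from two molecules, taken from a public data set and computed anew, that share this pattern. In the steps of one class the same bonds change and the same ones share an atom; the members have at most 10 non-hydrogen atoms.

What are the two molecules? One is vinyl alcohol, `[CH2:8]=[CH:2]O`. Its two carbons are joined by a double bond: C2 bears the hydroxyl group and one hydrogen, and C8 is a methylene end with two hydrogens. The other is aminoacetaldehyde, `N[CH2:1][CH:9]=O`. C1 is a methylene carbon that bears the amino group, and a single bond joins it to C9, the aldehyde carbon, which bears a doubly bonded oxygen and one hydrogen.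

Which bonds change, and between which atoms? C1-C9 breaks, and this parts the aminoacetaldehyde between its methylene carbon and its aldehyde carbon. C2-C1 forms, joining the amino-bearing carbon to the hydroxyl-bearing carbon. C8-C9 forms, joining the aldehyde carbon to the methylene end of vinyl alcohol. C2-C8 drops to a single bond.

What is new in the product? The two molecules are now one open chain of four carbons, `N[CH2:1][CH:2](O)[CH2:8][CH:9]=O`, with the amino group on C1, the hydroxyl group and one hydrogen on C2, two hydrogens on C8, and the aldehyde oxygen on C9.

One level throughout, B3LYP-D3(BJ)/def2-SVP, geometries and harmonic frequencies included; 298.15 K, ideal gases at 1 atm each; in this class two molecules meet at the saddle point; each barrier is taken from the separated molecules. A Gibbs free energy of activation adds to the electronic barrier the changes in zero-point energy, thermal enthalpy and, times minus the temperature, entropy. For this step the calculation gives 53.5 kcal/mol in electronic energy and 67.1 kcal/mol in free energy: its correction is +13.6 kcal/mol. The entropy term alone comes to +13.1 kcal/mol: at the saddle point two molecules move as one unit, and free motion has turned into vibration. 186 steps counted for the class: a median correction of +13.8 kcal/mol, four in five between +12.2 kcal/mol and +15.2 kcal/mol; this step's correction lies inside that range. To estimate a further step of this class, add 13.8 kcal/mol to its electronic barrier and expect to be within 1.6 kcal/mol, as for at least four in five counted steps. 53.5 kcal/mol plus 13.8 kcal/mol makes 67.3 kcal/mol; computed: 67.1 kcal/mol; the gap, 0.2 kcal/mol, lies inside the margin.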